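`COCC[N+:9]([B-:6](F)(F)[CH2:5][CH:3]=[CH2:8])=[CH2:1]>>COCC[N:9]([B:6](F)F)[CH2:1][CH2:8][CH:3]=[CH2:5]`

`CCC(=O)C[N+:9]([B-:6](F)(F)[CH2:5][CH:3]=[CH2:8])=[CH2:1]>>CCC(=O)C[N:9]([B:6](F)F)[CH2:1][CH2:8][CH:3]=[CH2:5]`

Read from left to right, both reactions drawn here are of one class: each is a transfer of the allyl group from boron to the imine carbon within the adduct of an allylborane with an imine, over a ring of six, giving an aminoborane.

What stays the same in the methoxymethyl member and the propanoyl member is the whole reacting core. In each reactant, N9 has a double bond to the methylene carbon C1, a single bond to B6 and one carbon chain, with a formal plus on N9 and a formal minus on B6. B6 also holds two fluorines and the allyl group, attached through its methylene C5; C3 is the middle allyl carbon and C8 the terminal methylene. Same bond changes in both: C8-C1 forms and C5-B6 breaks. The allyl double bond moves over: C8-C3 drops to a single bond and C3-C5 rises to a double bond. N9-C1 drops to a single bond. Each product is neutral, and its N9 carries the boron with both fluorines, the unchanged chain, and a butenyl chain attached through C1, with C5 as its terminal methylene. The one change is in the chain on N9. In both members that chain begins with an unlabelled methylene, and this carbon bears the varied group: methoxymethyl in one member, propanoyl, attached through its carbonyl carbon, in the other. That methylene stands between the varied group and N9, and no bond of the group changes in the drawing.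

The barriers are given in electronic energy, in the gas phase; both members' barriers are counted from the reactant at its lowest located minimum; the geometries come from B3LYP-D3(BJ)/def2-SVP for both levels; no lower barrier is named where the two lie within 1.0 kcal/mol. Each member's transition state is a boat; the chair paths are not compared here.

At B3LYP/def2-SVP, the methoxymethyl member has a barrier of 15.2 kcal/mol and the propanoyl member one of 13.7 kcal/mol; the propanoyl member's is the lower by 1.5 kcal/mol.

At B3LYP-D3(BJ)/def2-SVP the barrier is 11.4 kcal/mol for the methoxymethyl member and 11.6 kcal/mol for the propanoyl member; with 0.2 kcal/mol between the two, the barriers are too close to call.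

With the change of level the methoxymethyl member's barrier moves by -3.8 kcal/mol and the propanoyl member's by -2.1 kcal/mol; with its sign, as the propanoyl member's barrier less the methoxymethyl member's, the gap reads -1.5 kcal/mol and then +0.2 kcal/mol: a move of 1.7 kcal/mol.

For the 101 pairs counted in this class, which 97 reactions make up, by size, the median move is 1.5 kcal/mol for a barrier and 0.3 kcal/mol for a gap, and eight gaps of ten move by 1.1 kcal/mol or less; among the 73 pairs with a called gap at B3LYP/def2-SVP the order is the same at B3LYP-D3(BJ)/def2-SVP for 64, the other way round for none and too close to call for 9; this pair is among those counted.

As for a further pair of this class, the gap at B3LYP-D3(BJ)/def2-SVP is usually found within 1.1 kcal/mol of the gap at B3LYP/def2-SVP; a single barrier is another matter: its median move, 1.5 kcal/mol, is at least twice the gap's, 0.3 kcal/mol; these numbers leave aside how near either level comes to the truth.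

The gap of this pair moves by 1.7 kcal/mol, which lies beyond the 1.1 kcal/mol that covers eight cases of ten; and the order that is called at B3LYP/def2-SVP cannot be called at B3LYP-D3(BJ)/def2-SVP.

How often such an estimate holds was counted on some computed cases of the class; for further cases it may hold less often.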